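`C/[CH:4]=[CH:6]\[CH:7]=[CH2:2].FC(F)(F)c1cccc([CH:1]=[O:8])c1`

C4 of the diene carries a methyl group and C2 is a methylene end, while C1 is an aldehyde carbon bonded to an aryl ring with a trifluoromethyl group at the meta position: `C/[CH:4]=[CH:6]\[CH:7]=[CH2:2].FC(F)(F)c1cccc([CH:1]=[O:8])c1>>C[C@H:4]1[CH:6]=[CH:7][CH2:2][C@H:1](c2cccc(C(F)(F)F)c2)[O:8]1`. O8 is the aldehyde oxygen on C1.

As drawn, from left to right, this step is a hetero-Diels-Alder reaction of a diene with a heterodienophile.

What must change? The new bonds are C2-C1 and C4-O8, and the product holds a six-membered ring containing O8. C7-C6 rises to a double bond. C1-O8, C2-C7 and C6-C4 each drop to a single bond.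

What should this cost? The forecaster reasoned that the trifluoromethyl group would lower the empty orbital on the carbonyl. It reasoned that the aldehyde would still be a much poorer partner than an activated alkene.

What should the step release? The forecaster argued that two pi bonds would be traded for two sigma bonds. The strong carbonyl pi bond should make the step less exothermic than an all-carbon cycloaddition. Lost conjugation with the aryl ring should cost energy as well. The forecaster still expected a clearly downhill step.

How high is the saddle point? There the reacting atoms form a ring of six atoms, and the shape is endo. From here on, what follows is electronic energy at ωB97M-V/def2-TZVP on geometries from B3LYP-D3(BJ)/def2-SVP in the gas phase, with each barrier counted from the separated molecules, wherever nothing else is named. The calculation gives a barrier of 26.9 kcal/mol at ωB97M-V/def2-TZVP//B3LYP-D3(BJ)/def2-SVP in the gas phase, in electronic energy, above the separated molecules. The blind forecast of 28.0 kcal/mol for the barrier in electronic energy above the separated molecules at ωB97M-V/def2-TZVP//B3LYP-D3(BJ)/def2-SVP in the gas phase was 1.1 kcal/mol too high, which counts as a hit.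

Does the kind of energy matter? Zero-point energy comes next, with a barrier of 28.7 kcal/mol at ωB97M-V/def2-TZVP//B3LYP-D3(BJ)/def2-SVP in the gas phase, in electronic energy with zero-point energy, above the separated molecules. Enthalpy brings a barrier of 27.7 kcal/mol at ωB97M-V/def2-TZVP//B3LYP-D3(BJ)/def2-SVP in the gas phase, in enthalpy, above the separated molecules. The step to free energy yields a barrier of 41.9 kcal/mol at ωB97M-V/def2-TZVP//B3LYP-D3(BJ)/def2-SVP in the gas phase, in free energy (harmonic, 1 atm), above the separated molecules.

The treatment of low modes after Grimme places each vibration's entropy between that of a harmonic oscillator and that of a free rotor, closer to the rotor the softer the vibration, while zero-point energy and enthalpy stay harmonic. With that treatment the saddle point stands at a barrier of 43.1 kcal/mol at ωB97M-V/def2-TZVP//B3LYP-D3(BJ)/def2-SVP in the gas phase, in free energy (low modes after Grimme, 1 atm), above the separated molecules.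

The standard state remains. For harmonic modes the figure is a barrier of 40.0 kcal/mol at ωB97M-V/def2-TZVP//B3LYP-D3(BJ)/def2-SVP in the gas phase, in free energy (harmonic, 1 M), above the separated molecules. After Grimme the figure is a barrier of 41.2 kcal/mol at ωB97M-V/def2-TZVP//B3LYP-D3(BJ)/def2-SVP in the gas phase, in free energy (low modes after Grimme, 1 M), above the separated molecules.

From where is the count taken? The two partners also form a complex, and that minimum offers a second zero. Measured from it, the saddle point lies at a barrier of 29.6 kcal/mol at ωB97M-V/def2-TZVP//B3LYP-D3(BJ)/def2-SVP in the gas phase, in electronic energy, above the complex of the two partners. The corresponding free-energy count is a barrier of 32.4 kcal/mol at ωB97M-V/def2-TZVP//B3LYP-D3(BJ)/def2-SVP in the gas phase, in free energy (low modes after Grimme, 1 M), above the complex of the two partners.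

Where does the step lead? The path ends with a -23.4 kcal/mol reaction energy at ωB97M-V/def2-TZVP//B3LYP-D3(BJ)/def2-SVP in the gas phase, in electronic energy, between the minima at the two ends of the path. The geometry level has a -18.3 kcal/mol reaction energy at B3LYP-D3(BJ)/def2-SVP in the gas phase, in electronic energy, between the minima at the two ends of the path. The separated species give a -26.6 kcal/mol reaction energy at ωB97M-V/def2-TZVP//B3LYP-D3(BJ)/def2-SVP in the gas phase, in electronic energy, between the separate, relaxed molecules of the two sides. The blind forecast of -15.0 kcal/mol for the reaction energy in electronic energy between the separate, relaxed molecules of the two sides at ωB97M-V/def2-TZVP//B3LYP-D3(BJ)/def2-SVP in the gas phase was 11.6 kcal/mol too high.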